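`[CH:8]#[CH:3].c1ccc2c(c1)O[B:7]([Br:5])O2`

The bonds C8-B7, C3-Br5 and B7-Br5 are the ones to make and break in `[CH:8]#[CH:3].c1ccc2c(c1)O[B:7]([Br:5])O2>>c1ccc2c(c1)O[B:7](/[CH:8]=[CH:3]\[Br:5])O2`. As drawn, from left to right, this step is a haloboration of an alkyne, boron and the halogen adding to one side over four centres. What are the two molecules? On the left you have ethyne, in which C8 and C3 are joined by a triple bond and each carries one hydrogen. Beside it stands bromocatecholborane: B7 holds Br5 and two oxygens, and those oxygens are attached to neighbouring carbons of a benzene ring, giving a five-membered ring that contains boron. What happens at each labelled atom? C8-B7 forms, joining boron to one alkyne carbon. C3-Br5 forms at the other alkyne carbon. B7-Br5 breaks, and Br5 passes from boron to C3. And what do you find at the reacting atoms on the right? C8 bears B7 and one hydrogen, C3 bears Br5 and one hydrogen, and the two carbons are joined by a double bond, with B7 and Br5 drawn cis across it. Each barrier stands above the separated molecules; the geometries are those optimised in the gas phase, and a solvent model enters by single-point energies on them; barriers are told in electronic energy, at B3LYP-D3(BJ)/def2-SVP. This step's barrier stands at 23.4 kcal/mol in the gas phase and at 20.9 kcal/mol in a conductor-like polarizable continuum model of acetonitrile: a change of -2.5 kcal/mol. Across the 56 steps counted in this class, the shifts centre on a median of -3.3 kcal/mol, with eight of ten inside -5.6 kcal/mol to -1.0 kcal/mol; this step, itself counted, lies within that span. When a further step of the class is taken up, its barrier in the gas phase less 3.3 kcal/mol stands for the one in the conductor-like model of acetonitrile; the margin on that is 2.3 kcal/mol, the farthest that the span runs from its median; the margin speaks of the shift alone and leaves open whether the continuum model is right; with 2.3 kcal/mol of margin on 3.3 kcal/mol, eight cases of ten share the sign of the shift, while its size runs from -5.6 kcal/mol to -1.0 kcal/mol. Worked through for this step, 23.4 kcal/mol less 3.3 kcal/mol equals 20.1 kcal/mol; in the conductor-like model of acetonitrile the calculation finds 20.9 kcal/mol, a distance of 0.8 kcal/mol, inside the margin; without the 3.3 kcal/mol of the rule the gap is 2.5 kcal/mol.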